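The reactant is a four-membered cyclic ether that carries a hydroxyl group on one ring carbon and an aminooxy group on the neighbouring ring carbon. The product keeps both groups but holds a three-membered cyclic ether.

`N[O:4][C@@H:2]1C[O:1][C@H:7]1O>>N[O:4][C@H:7](O)[C@@H:2]1C[O:1]1`

C7-O4 and C2-O1 form, while C7-O1 and C2-O4 break; the reacting atoms make up a ring of four atoms at the transition state.

In the order reactant end of the path, transition state, product end, the bonds that change have these Wiberg orders (IAO basis, at B3LYP-D3(BJ)/def2-SVP): C7-O4 0.04, 0.31, 0.91; C2-O1 0.03, 0.33, 0.94; C7-O1 0.92, 0.16, 0.03; C2-O4 0.98, 0.47, 0.03.

C7 is the ring carbon with the hydroxyl group, bonded in the reactant to the ring oxygen O1; O4 is the oxygen of the aminooxy group. In the calculation, at the transition state C7-O1, which breaks, has gone through 85% of its change in bond order, the most among the bonds that form or break, and C7-O4, which forms, through 32%, the least.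

Over the bonds that form or break (C7-O4, C2-O1, C7-O1 and C2-O4) the synchronicity at the transition state comes to 0.76; at 1 all of them would have gone through the same share of their change in bond order.

C2-O4 ties the aminooxy group to its ring carbon in the reactant. C2-O4 makes up 43% of the stretching of the four forming and breaking bonds in the transition state's imaginary mode (639i cm-1): the largest share.

In e, and once more in the order reactant end of the path, transition state, product end, the labelled atoms bear these IAO charges, at B3LYP-D3(BJ)/def2-SVP: C7 0.27, 0.29, 0.29; O1 -0.43, -0.61, -0.40; C2 0.06, 0.04, 0.04; O4 -0.31, -0.39, -0.35.

O1 is the ether oxygen of both rings, bonded throughout to the methylene carbon, which bears no label. The computed charges show that of the three places it is at the transition state that O1 is most negative: by 0.18 e against the reactant end of the path, by 0.21 e against the product end.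

Added up over the changing bonds that end at one atom, the Wiberg orders at the reactant end of the path, at the transition state and at the product end come to: O1 (C2-O1 and C7-O1): 0.95, 0.49, 0.97, lowest at the transition state.

Lowest at the transition state, by 0.10 or more against both ends, in 95, neither lowest nor highest by that much in 5, highest in 0: that is how the sum of the orders of an atom's changing bonds stands in every 100 labelled atoms, in the steps computed for this set as this one was, that have two or more such bonds and are more negative at the transition state than at either end of the path; O1 is among the 95 with the lowest sum at the transition state.

For this exchange of the two oxygen atoms between the neighbouring carbons C2 and C7, the calculation gives a barrier in electronic energy above the minimum at the reactant end of the path at ωB97M-V/def2-TZVP//B3LYP-D3(BJ)/def2-SVP in the gas phase that comes to 74.6 kcal/mol.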